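`COC(=O)[C:7](C(C)=O)=[N+:8]=[N-:5].C/[CH:9]=[CH:4]\OC(F)(F)F`

Five atoms make up the ring in which the bonds change: C7, N8 and N5 from the diazo compound, C4 and C9 from the alkene. Here is the reaction as drawn: `COC(=O)[C:7](C(C)=O)=[N+:8]=[N-:5].C/[CH:9]=[CH:4]\OC(F)(F)F>>COC(=O)[C@@:7]1(C(C)=O)[N:8]=[N:5][C@@H:9](C)[C@H:4]1OC(F)(F)F`. The step drawn here, read from left to right, is a 1,3-dipolar cycloaddition of a diazo compound to an alkene.

Take the left side of the drawing. C7 carries the methyl ester group and the acetyl group, and it is doubly bonded to N8, which carries a formal plus charge. N5, at the tip of the chain, carries a formal minus charge. In the alkene, C9 carries a methyl group and C4 carries the trifluoromethoxy group, and these two substituents are drawn on the same side of the double bond.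

Now the right side. The ring is closed, with C7 bonded to N8 and C4, and C9 bonded to N5 and C4. Two bonds form, C7-C4 and N5-C9. C7-N8 drops to a single bond, and C4-C9 drops to a single bond as well. C7 keeps both of its carbonyl groups, and C4 and C9 each keep one hydrogen and their own substituent. The product has three stereocentres, at C7, C4 and C9.

A few things are open for anyone planning this step: where the transition state sits, how high it stands, and how the two ends of the path compare in energy.

One note on the numbers: the setting, unless another is named: electronic energy, B3LYP-D3(BJ)/def2-SVP, the gas phase, with a barrier measured from the complex of the two partners. A second note: the bond orders are of Wiberg's kind, in the IAO basis and the charges are IAO charges.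

Watch two pairs of atoms along the path: C7 with C4, and N5 with C9. 5% into the stretch of the path in which the bonds change, the electronic energy at B3LYP-D3(BJ)/def2-SVP in the gas phase stands at 14.9 kcal/mol above the complex of the two partners; C7-C4 is 2.61 Å long (bond order 0.06), N5-C9 is 2.42 Å long (0.07).

Where does the transition state lie? The transition state lies at 47% of the stretch of the path in which the bonds change.

How high is the climb to that point? The calculation gives a barrier of 28.5 kcal/mol at B3LYP-D3(BJ)/def2-SVP in the gas phase, in electronic energy, above the complex of the two partners. Beside it stands a barrier of 31.6 kcal/mol at ωB97M-V/def2-TZVP//B3LYP-D3(BJ)/def2-SVP in the gas phase, in electronic energy, above the complex of the two partners.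

How far have the two forming bonds come at the transition state? At the transition state the two forming bonds stand, on average, at 43% of their change in bond order; under 40% counts as early and over 60% as late, so it is central; the per cent of the stretch measures something else, the place on the way. In the calculation, along the path the bonds change in one stage.

Now look again at C7-C4 and N5-C9. 99% into the stretch of the path in which the bonds change, the electronic energy at B3LYP-D3(BJ)/def2-SVP in the gas phase stands at 0.7 kcal/mol above the complex of the two partners; C7-C4 is 1.67 Å long (bond order 0.88), N5-C9 is 1.54 Å long (0.95).

The path goes on beyond the point at 99% of that stretch: the energy there is still 9.9 kcal/mol above the minimum at the product end of the path. The step comes out with a reaction energy of -9.2 kcal/mol at B3LYP-D3(BJ)/def2-SVP in the gas phase, in electronic energy, between the minima at the two ends of the path. B3LYP-D3(BJ)/def2-SVP puts this step's reaction energy too high: on the same geometries ωB97M-V/def2-TZVP gives -17.1 kcal/mol.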